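`O=S(=O)(c1ccccc1)[CH:7]=[N+:4]=[N-:3].C[C:2]#[CH:9]>>C[C:2]1=[CH:9][C@@H:7](S(=O)(=O)c2ccccc2)[N:4]=[N:3]1`

`O=S(=O)(c1ccccc1)[CH:7]=[N+:4]=[N-:3].CO[C:2]#[CH:9]>>CO[C:2]1=[CH:9][C@H:7](S(=O)(=O)c2ccccc2)[N:4]=[N:3]1`

As drawn, from left to right, either reaction is a 1,3-dipolar cycloaddition of a diazo compound to an alkyne.

The diazo partner is the same in the methyl member and the methoxy member. Its carbon, C7, carries one hydrogen and a phenylsulfonyl group and is doubly bonded to the central nitrogen N4, which is doubly bonded in turn to the end nitrogen N3. N4 has a formal plus charge and N3 a formal minus charge. The other partner in each case is a terminal alkyne, with C9 as the end carbon bearing hydrogen and C2 as the inner carbon. Two new bonds form in both reactions: C7-C9 joins the diazo carbon to the end carbon of the alkyne, and N3-C2 joins the end nitrogen to the inner carbon. No bond breaks as drawn. C7-N4 drops to a single bond and C9-C2 drops to a double bond. The one group that is changed sits on C2, an atom that gains a bond. In the methyl member that group is a methyl, and the alkyne is propyne. In the methoxy member it is a methoxy, attached through its oxygen, and that oxygen stands directly on C2. The products are five-membered rings of C2, C9, C7, N4 and N3, with no formal charges. Each has a double bond between C2 and C9 and another between N3 and N4, and C7 is the ring carbon holding the hydrogen and the phenylsulfonyl group.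

One set of geometries, from B3LYP-D3(BJ)/def2-SVP, serves both levels; every barrier below is an electronic energy in the gas phase; two barriers that lie 1.0 kcal/mol or less apart count as too close to call; for either member a barrier is the height above the separated molecules.

The barriers at B3LYP/def2-SVP are 21.1 kcal/mol for the methyl member and 22.3 kcal/mol for the methoxy member: the methyl member has the lower barrier, by 1.2 kcal/mol.

At B3LYP-D3(BJ)/def2-SVP, the methyl member has a barrier of 12.3 kcal/mol and the methoxy member one of 11.8 kcal/mol: the two lie 0.5 kcal/mol apart, too close to call.

Set against B3LYP/def2-SVP, B3LYP-D3(BJ)/def2-SVP moves the methyl member's barrier by -8.8 kcal/mol and the methoxy member's by -10.5 kcal/mol; taken as the methoxy member's barrier less the methyl member's, the gap is +1.2 kcal/mol at B3LYP/def2-SVP and -0.5 kcal/mol at B3LYP-D3(BJ)/def2-SVP, a move of 1.7 kcal/mol.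

With 327 pairs of 313 reactions of this class counted, the same change of level moves a barrier by 6.9 kcal/mol in the median and a pair's gap by 0.7 kcal/mol, sizes without sign; eight of ten gaps move by 1.8 kcal/mol or less; of the 238 pairs whose gap is called at B3LYP/def2-SVP, the order at B3LYP-D3(BJ)/def2-SVP is the same in 184, the reverse in 11 and too close to call in 43; this pair is among those counted.

When a further pair of the class is taken up, the gap at B3LYP/def2-SVP carries over to B3LYP-D3(BJ)/def2-SVP as it is, within 1.8 kcal/mol in eight cases of ten; against a gap's 0.7 kcal/mol, a barrier's own median move is 6.9 kcal/mol: twice as much or more; the 1.8 kcal/mol comes from the spread of the gaps' moves and says nothing of the error of either level.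

With 1.7 kcal/mol, the move of this pair's gap lies within the allowance of 1.8 kcal/mol; the methyl member has the lower barrier at B3LYP/def2-SVP; at B3LYP-D3(BJ)/def2-SVP the two are too close to call.

How often such an estimate holds was counted on some computed cases of the class; for further cases it may hold less often.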